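Look first at what sits on the reacting atoms. In `[CH:1]#[N+:2][NH-:7]` the terminal carbon C1 carries one hydrogen, N2 has the formal positive charge, and N7 has one hydrogen and the formal negative charge. In `C[C:8](C1CC1)=[CH2:3]` the carbon C8 carries a methyl group and a cyclopropyl group, while C3 is a plain methylene end. What must happen? C1-C8 forms and N7-C3 forms, and the product `C[C@:8]1(C2CC2)[CH:1]=[N:2][NH:7][CH2:3]1` is a ring of five atoms in which C8 bears four carbon neighbours.

How high would you put the barrier without a computer? The forecaster reasoned that the methyl and cyclopropyl groups on C8 would hamper the approach of the dipole carbon. It reasoned that the unsubstituted dipole should be a reactive, high-energy species, which would keep the barrier small. For the reaction energy the forecaster argued that two pi bonds would be traded for two sigma bonds, and it expected a large release of energy from the loss of the unstable dipole.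

Now we need a convention: unless something else is named, an energy here is an electronic energy at ωB97M-V/def2-TZVP on geometries from B3LYP-D3(BJ)/def2-SVP in the gas phase, and a barrier is counted from the separated molecules. With that settled, the saddle point stands at a barrier of 11.0 kcal/mol in electronic energy above the separated molecules at ωB97M-V/def2-TZVP//B3LYP-D3(BJ)/def2-SVP in the gas phase. On this height, the blind forecast of 10.0 kcal/mol for the barrier in electronic energy above the separated molecules at ωB97M-V/def2-TZVP//B3LYP-D3(BJ)/def2-SVP in the gas phase lies 1.0 kcal/mol under the calculated value and counts as a hit. The product side lies at a reaction energy in electronic energy between the separate, relaxed molecules of the two sides at ωB97M-V/def2-TZVP//B3LYP-D3(BJ)/def2-SVP in the gas phase that comes to -65.8 kcal/mol. The blind forecast of -52.0 kcal/mol for the reaction energy in electronic energy between the separate, relaxed molecules of the two sides at ωB97M-V/def2-TZVP//B3LYP-D3(BJ)/def2-SVP in the gas phase lies 13.8 kcal/mol over the calculated value.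

Is that one number the barrier? It is one of several. Zero-point energy is the vibrational energy that a molecule keeps even in its lowest state. Once it is included, you get a barrier of 12.2 kcal/mol in electronic energy with zero-point energy above the separated molecules at ωB97M-V/def2-TZVP//B3LYP-D3(BJ)/def2-SVP in the gas phase. The enthalpy version is a barrier of 11.6 kcal/mol in enthalpy above the separated molecules at ωB97M-V/def2-TZVP//B3LYP-D3(BJ)/def2-SVP in the gas phase. Next comes a barrier of 23.7 kcal/mol in free energy (harmonic, 1 atm) above the separated molecules at ωB97M-V/def2-TZVP//B3LYP-D3(BJ)/def2-SVP in the gas phase. Treat the low modes differently and you read a barrier of 24.1 kcal/mol in free energy (low modes after Grimme, 1 atm) above the separated molecules at ωB97M-V/def2-TZVP//B3LYP-D3(BJ)/def2-SVP in the gas phase. Change the standard state of the harmonic value and you have a barrier of 21.8 kcal/mol in free energy (harmonic, 1 M) above the separated molecules at ωB97M-V/def2-TZVP//B3LYP-D3(BJ)/def2-SVP in the gas phase.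

And from where do you count? The two partners form a complex, and from there the calculation finds a barrier of 15.5 kcal/mol in electronic energy above the complex of the two partners at ωB97M-V/def2-TZVP//B3LYP-D3(BJ)/def2-SVP in the gas phase.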